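`C/[C:7](C1OCCO1)=[S+:9]\[O-:5].FC(F)(F)[CH:8]=[CH2:1]>>C[C@@:7]1(C2OCCO2)[S:9][O:5][C@H:8](C(F)(F)F)[CH2:1]1`

`C/[C:7](C1OCCO1)=[S+:9]\[O-:5].O=C[CH:8]=[CH2:1]>>C[C@@:7]1(C2OCCO2)[S:9][O:5][C@H:8](C=O)[CH2:1]1`

The two reactions drawn here belong to one class: read from left to right, each is a 1,3-dipolar cycloaddition of a sulfine (a thiocarbonyl oxide) to an alkene.

Both reactions start from the same sulfine. Its carbon, C7, carries a methyl group and a dioxolane ring, a five-membered cyclic acetal attached through the carbon between its two oxygens. C7 is double-bonded to S9, which bears the formal plus charge, and S9 is single-bonded to O5, which bears the formal minus charge. The alkene partner has the same core in both reactions as well: a methylene end, C1, double-bonded to C8, a carbon with one hydrogen.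

Two bonds form in each reaction. C7-C1 joins the sulfine carbon to the methylene end, and O5-C8 joins the sulfine oxygen to the substituted alkene carbon. C7-S9 drops to a single bond, and C1-C8 drops to a single bond. Nothing leaves, and every atom of both partners ends up in the product.

The one change is the group on C8: a trifluoromethyl group in the trifluoromethyl member, and an aldehyde group in the formyl member. It is attached directly to a reacting atom, the carbon that takes up the new O5-C8 bond, and it keeps its own bonds as drawn.

Each product is a saturated five-membered ring running C7, S9, O5, C8, C1 and back to C7. Sulfur and oxygen stand side by side in it, neither with a formal charge. C7 holds the methyl group and the dioxolane ring, and C8 holds the varied group.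

The zero of both barriers is the separated molecules; all barriers here are electronic energies from one level, B3LYP-D3(BJ)/def2-SVP; the energies in both media rest on the geometries optimised in the gas phase; gaps of 1.0 kcal/mol or less are left uncalled.

In the gas phase one finds a barrier of 11.6 kcal/mol for the trifluoromethyl member and of 10.1 kcal/mol for the formyl member; the gap is 1.5 kcal/mol, and the lower barrier is the formyl member's.

The trifluoromethyl member comes to a barrier of 12.8 kcal/mol in a conductor-like polarizable continuum model of acetonitrile, the formyl member to one of 10.5 kcal/mol; the gap is 2.3 kcal/mol, and the lower barrier is the formyl member's.

With the change of medium the trifluoromethyl member's barrier moves by +1.2 kcal/mol and the formyl member's by +0.4 kcal/mol; the gap between the two, counted as the formyl member's barrier less the trifluoromethyl member's, changes from -1.5 kcal/mol to -2.3 kcal/mol, by 0.8 kcal/mol.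

Taking the counted pairs of the class together, 436 pairs of 356 reactions, a barrier's move has a median size of 2.2 kcal/mol, a gap's move one of 0.7 kcal/mol, and eight of ten gaps move by no more than 1.1 kcal/mol; of the 297 pairs whose gap is called in the gas phase, the order in the conductor-like model of acetonitrile is the same in 252, the reverse in none and too close to call in 45; the count takes in this pair too.

If a further pair of this class is in question, the gap in the gas phase carries over to the conductor-like model of acetonitrile as it is, within 1.1 kcal/mol in eight cases of ten; a barrier by itself moves by 2.2 kcal/mol in the median, at least twice as far as a gap (0.7 kcal/mol); how true the continuum model is lies outside these numbers.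

This pair's own move of the gap, 0.8 kcal/mol, lies within the 1.1 kcal/mol that covers eight cases of ten; the formyl member has the lower barrier in the gas phase and in the conductor-like model of acetonitrile alike: the order holds.

How often such an estimate holds was counted on some computed cases of the class; for further cases it may hold less often.

Oxidised sulfur needs a larger basis than def2-SVP. With the geometries unchanged, a better level, ωB97M-V/def2-TZVP, gives gas-phase barriers of 23.0 kcal/mol for the trifluoromethyl member and 21.6 kcal/mol for the formyl member.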